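How high is the barrier of `CC[c:1]1o[cH:5][c:4](N)[cH:7]1>>CC[C:1]12O[CH:5]1[C:4](N)=[CH:7]2`, and how much does it depend on the kind of calculation?

One bond has to be made, C1-C5, and none has to be broken outright, while C1-C7 drops to a single bond, C4-C5 drops to a single bond and C4-C7 rises to a double bond. Its class: steps of two public data sets, computed anew, in which bonds between the same elements form, break and change their order in the same pattern.

Let us go through the structures slowly. The reactant is a furan, a ring of five atoms. Going round it from the ring oxygen, we meet C5, C4, C7 and C1, and then the oxygen again. Drawn with localised double bonds, the ring has them at C1-C7 and C4-C5, and C4-C7 between them is a single bond.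

Now look at what each reacting atom carries. C1 bears an ethyl group and has no hydrogen. C4 bears an amino group and has no hydrogen. C5 and C7 each bear one hydrogen. The oxygen is bonded to C1 and C5, the two carbons that the new bond joins across the ring. Both of its bonds stay in place through the step, and the ethyl group, the amino group and both hydrogens stay on their carbons.

The product is bicyclic, with two new rings sharing the new C1-C5 bond: a three-membered ring of C1, C5 and the oxygen, and a four-membered ring of C1, C5, C4 and C7. C1 now bears the ethyl group, the oxygen, C5 and C7, and C5 keeps its hydrogen. The one double bond left lies in the four-membered ring, with the amino group at its C4 end and a hydrogen at its C7 end.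

Counted from the minimum at the reactant end of the path: electronic energies, gas phase, geometries from B3LYP-D3(BJ)/def2-SVP throughout. This step's barrier is 91.2 kcal/mol at M06-2X/def2-TZVP and 89.8 kcal/mol at ωB97M-V/def2-TZVP: it moves by -1.4 kcal/mol. Eight of ten of the 59 steps of its class computed alike show a move between -2.1 kcal/mol and -0.6 kcal/mol, with a median of -1.2 kcal/mol: this step lies inside that span. The barrier at M06-2X/def2-TZVP with the class's median added came within 0.9 kcal/mol of the barrier at ωB97M-V/def2-TZVP in eight of ten or more of these steps: allow for as much on a next step of the class. For this step too the sum came within the allowance: 90.0 kcal/mol, 0.2 kcal/mol from its barrier at ωB97M-V/def2-TZVP; without the median added the miss is 1.4 kcal/mol; this step is one of the 59 steps counted.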